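The forecaster could see the two drawn molecules, the four bonds that change, and the level and medium for which a barrier was asked; it could see no energy, no geometry and no charge from the calculation. The whole step is `C=[CH:7]C.N[C:3](=O)[N:4](O)O>>C=[C:7](C)[N:4](O)O.N[CH:3]=O`, and partner A is `C=[CH:7]C`, which bears C7 and H7, and partner B is `N[C:3](=O)[N:4](O)O`, which bears C3 and N4. In partner A, C7 is the inner carbon of the double bond and carries a methyl group and H7. In partner B, the carbonyl carbon C3 carries an amino group on one side and N4 on the other, and N4 bears two hydroxyl groups. C7-H7 breaks and N4-C3 breaks, while H7-C3 forms and C7-N4 forms, so the two molecules exchange substituents. The four reacting atoms close a ring of four atoms at the transition state.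

The forecaster pictured this as a single exchange between two sigma bonds. It reasoned that directional sigma bonds would give one another no orbital help. It reasoned also that H7 would have to bridge two carbons at once inside a ring with unfavourable angles, and it expected the climb to be costly on these grounds. The substituents were thought to offer no relief. The forecaster judged the bond from C7 to H7 to be a hard one to open, and it thought that the methyl group would soften it only slightly. Disturbing the conjugation of the amino group with the carbonyl carbon was expected to cost energy. The forecaster assumed that both partners would change their bonding symmetrically and that the energies of the two ends would lie close to one another. From this it inferred that the transition state should be central. H7 was expected to sit about midway between the two carbons, and its contact to C3 was expected to be slightly the longer of the two.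

The geometry of the saddle point comes first, starting with the bond that gives up the hydrogen. The optimised structures have a C7-H7 distance of 1.10 Å at the reactant end of the path, and the same bond appears with a C7-H7 distance of 1.33 Å at the transition state. The forecast of 1.40 Å for C7-H7 came out 0.07 Å too long, which counts as a hit. On the receiving side of the hydrogen, the calculation finds an H7-C3 distance of 1.78 Å, against an H7-C3 distance of 1.11 Å at the product end of the path. For this contact, the blind forecast of 1.45 Å for H7-C3 at the transition state came out 0.33 Å too short. The two bonds to nitrogen complete the ring, with a C7-N4 distance of 1.54 Å and an N4-C3 distance of 1.65 Å.

How far has each bond come at that point? As a convention for what comes next, the charges are IAO charges and the bond orders are of Wiberg's kind, in the IAO basis, at B3LYP-D3(BJ)/def2-SVP. Among the forming bonds, the bond order of H7-C3 at the transition state, 0.22, is smaller than that of C7-N4, 0.81. In terms of progress, C7-N4 has covered 78% of the way to its product bond order at the transition state, whereas H7-C3 has covered 25% of the way to its product bond order. For the forming bonds, the change is thus less symmetrical than the forecaster assumed. For the breaking pair, C7-H7 has covered 41% of the way to its product bond order, and N4-C3 has covered 34% of the way to its product bond order. On average the four forming and breaking bonds stand at 44% of their change in bond order. On the position of the saddle point along the path, the blind forecast that the transition state would be central holds: the transition state is central.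

The remaining question is the height of the climb. One convention applies: unless something else is named, an energy here is an electronic energy at ωB97M-V/def2-TZVP on geometries from B3LYP-D3(BJ)/def2-SVP in the gas phase, and a barrier is counted from the complex of the two partners. Splitting the energy between the two molecules, the 51.6 kcal/mol of electronic energy to distort partner A, the 30.2 kcal/mol of electronic energy to distort partner B and the electronic interaction energy of -6.2 kcal/mol between them add up to the barrier of 75.6 kcal/mol in electronic energy above the separated molecules at B3LYP-D3(BJ)/def2-SVP in the gas phase. Counted from the complex, the computed path shows a barrier of 90.6 kcal/mol in electronic energy above the complex of the two partners at ωB97M-V/def2-TZVP//B3LYP-D3(BJ)/def2-SVP in the gas phase. The blind forecast of 58.0 kcal/mol for the barrier in electronic energy above the complex of the two partners at ωB97M-V/def2-TZVP//B3LYP-D3(BJ)/def2-SVP in the gas phase came out 32.6 kcal/mol too low.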